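In `COC(OC)[C:7]1=[C:1](C(F)(F)F)[O:5][C:8](=[O:4])[C:3]1=[O:2]>>COC(OC)[C:7]([C:1](C(F)(F)F)=[O:5])=[C:3]=[O:2].[C-:8]#[O+:4]` the bonds that have to be broken are O5-C8 and C8-C3.

The step drawn here, read from left to right, is a loss of carbon monoxide from a furan-2,3-dione to an alpha-oxoketene.

The reactant `COC(OC)[C:7]1=[C:1](C(F)(F)F)[O:5][C:8](=[O:4])[C:3]1=[O:2]` is a ring of five atoms, C7, C1, O5, C8 and C3, with O5 as its one oxygen. C7 and C1 share the carbon-carbon double bond of the ring. C8 stands between O5 and C3 and carries O4 as a carbonyl oxygen, so O5 and C8 form the ester linkage of the ring. C3 carries O2 as a second carbonyl oxygen, and the two carbonyl carbons are neighbours. Outside the ring, C1 bears a trifluoromethyl group and C7 bears a dimethoxymethyl group, a single carbon with two methoxy groups and one hydrogen. Neither group takes part in any bond change as drawn. No new bond joins two atoms that are apart in the reactant: beside the two breaks, the drawn changes are changes of bond order.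

C8 is the atom that both broken bonds share. It departs with O4 as the product `[C-:8]#[O+:4]`, in which C8-O4 rises to a triple bond, with a formal negative charge on C8 and a formal positive charge on O4. The other product, `COC(OC)[C:7](=[C:3]=[O:2])[C:1](=[O:5])C(F)(F)F`, is an open chain. O5-C1 rises to a double bond, so C1 is now a ketone carbon bearing the trifluoromethyl group. C3-C7 rises to a double bond and C7-C1 drops to a single bond, so C3 now stands doubly bonded to both C7 and O2.

Electronic energies in the gas phase, barriers from the reactant at its lowest located minimum; both levels on geometries from B3LYP-D3(BJ)/def2-SVP.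

From M06-2X/def2-TZVP to ωB97M-V/def2-TZVP this step's barrier goes from 25.8 kcal/mol to 25.5 kcal/mol: by -0.3 kcal/mol.

The 219 steps of its class computed alike show -1.0 kcal/mol in the median for that change, eight of ten between -1.5 kcal/mol and -0.4 kcal/mol: this step lies over the upper end of that span.

A next step of this class computed alike: its barrier at M06-2X/def2-TZVP plus the class's median, give or take 0.6 kcal/mol, is what to expect at ωB97M-V/def2-TZVP: it held in eight of ten or more of these steps.

This step's own sum, 24.8 kcal/mol, misses its barrier at ωB97M-V/def2-TZVP by 0.7 kcal/mol: more than the allowance.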